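`COC(=O)c1ccc(-c2cccc[c:2]2[N+:6]#[C-:1])cc1`

What stands on the reacting atoms? Ring carbon C2 carries the isocyanide group through N6, and C1 is the terminal carbon of that group. The ring carbon next to C2 carries a second aryl ring, which holds a methyl ester para to the link between the rings.

The reaction to follow is `COC(=O)c1ccc(-c2cccc[c:2]2[N+:6]#[C-:1])cc1>>COC(=O)c1ccc(-c2cccc[c:2]2[C:1]#[N:6])cc1`. As drawn, from left to right, this step is a rearrangement of an isocyanide to a nitrile. The bond C2-N6 breaks and the new bond C2-C1 forms.

What should the structures lead one to anticipate? The forecaster pictured the carbon-nitrogen unit pivoting across C2 while staying bound to it. The forecaster reasoned that a strong bond to nitrogen would be traded for a strong bond to carbon, with both partly present at the top of the path. The forecaster thought that the phenyl ring could donate some pi density into the migrating unit and ease the shift. The forecaster assumed that the neighbouring aryl group and the remote ester would have only slight effects on the barrier.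

For the overall energy, the forecaster expected the aryl-nitrogen bond and the formally charged isocyanide to give way to a normal aryl-carbon bond and a conventional cyano group. The nitrile should be the more stable isomer by a clear margin. Conjugation of the cyano group with the ring should be similar on both sides.

How high is the climb? The level is ωB97M-V/def2-TZVP//B3LYP-D3(BJ)/def2-SVP in the gas phase and the energies are given in electronic energy, unless something else is named; a barrier is counted from the reactant at its lowest located minimum. The calculation finds a barrier of 37.2 kcal/mol in electronic energy above the reactant at its lowest located minimum at ωB97M-V/def2-TZVP//B3LYP-D3(BJ)/def2-SVP in the gas phase. The blind forecast of 35.0 kcal/mol for the barrier in electronic energy above the reactant at its lowest located minimum at ωB97M-V/def2-TZVP//B3LYP-D3(BJ)/def2-SVP in the gas phase came out 2.2 kcal/mol too low.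

Does the height depend on the kind of energy quoted? Zero-point energy is the vibrational energy that a molecule keeps even at absolute zero. The first entry on this ladder is a barrier of 35.6 kcal/mol in electronic energy with zero-point energy above the reactant at its lowest located minimum at ωB97M-V/def2-TZVP//B3LYP-D3(BJ)/def2-SVP in the gas phase. The next rung brings a barrier of 35.5 kcal/mol in enthalpy above the reactant at its lowest located minimum at ωB97M-V/def2-TZVP//B3LYP-D3(BJ)/def2-SVP in the gas phase. Then comes a barrier of 35.8 kcal/mol in free energy (harmonic, 1 atm) above the reactant at its lowest located minimum at ωB97M-V/def2-TZVP//B3LYP-D3(BJ)/def2-SVP in the gas phase, with a barrier of 35.8 kcal/mol in free energy (harmonic, 1 M) above the reactant at its lowest located minimum at ωB97M-V/def2-TZVP//B3LYP-D3(BJ)/def2-SVP in the gas phase beside it. The low modes enter with a barrier of 35.8 kcal/mol in free energy (low modes after Grimme, 1 atm) above the reactant at its lowest located minimum at ωB97M-V/def2-TZVP//B3LYP-D3(BJ)/def2-SVP in the gas phase, and the ladder ends on a barrier of 35.8 kcal/mol in free energy (low modes after Grimme, 1 M) above the reactant at its lowest located minimum at ωB97M-V/def2-TZVP//B3LYP-D3(BJ)/def2-SVP in the gas phase.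

What happens when the geometries stay and the method changes? With the saddle point and the minima on both sides kept as optimised at B3LYP-D3(BJ)/def2-SVP, the barrier in electronic energy above the reactant at its lowest located minimum in the gas phase comes to 42.2 kcal/mol at B3LYP-D3(BJ)/def2-SVP, 39.1 kcal/mol at B3LYP-D3(BJ)/6-31G(d), 41.2 kcal/mol at PBE0-D3(BJ)/def2-SVP, 38.1 kcal/mol at PBE0-D3(BJ)/def2-TZVP and 37.2 kcal/mol at ωB97M-V/def2-TZVP. Taken one at a time, set against B3LYP-D3(BJ)/def2-SVP, B3LYP-D3(BJ)/6-31G(d)//B3LYP-D3(BJ)/def2-SVP lowers the barrier, counted from the reactant at its lowest located minimum, by 3.1 kcal/mol, both in electronic energy in the gas phase. Likewise, set against B3LYP-D3(BJ)/def2-SVP, PBE0-D3(BJ)/def2-SVP//B3LYP-D3(BJ)/def2-SVP lowers the barrier, counted from the reactant at its lowest located minimum, by 1.1 kcal/mol, both in electronic energy in the gas phase. The third comparison runs the same way: set against B3LYP-D3(BJ)/def2-SVP, PBE0-D3(BJ)/def2-TZVP//B3LYP-D3(BJ)/def2-SVP lowers the barrier, counted from the reactant at its lowest located minimum, by 4.1 kcal/mol, both in electronic energy in the gas phase.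

Does a continuum around the molecule alter the height? Going from the gas phase to a conductor-like polarizable continuum model of acetonitrile at B3LYP-D3(BJ)/def2-SVP, in electronic energy, moves the barrier, counted from the reactant at its lowest located minimum, by 0.6 kcal/mol, which counts as about the same, and going from the gas phase to the SMD (solvation model based on density) continuum model of acetonitrile at B3LYP-D3(BJ)/def2-SVP, in electronic energy, moves the barrier, counted from the reactant at its lowest located minimum, by 0.0 kcal/mol, which counts as about the same. Going from the gas phase to a conductor-like polarizable continuum model of toluene at B3LYP-D3(BJ)/def2-SVP, in electronic energy, moves the barrier, counted from the reactant at its lowest located minimum, by 0.3 kcal/mol, which counts as about the same, and going from the gas phase to the SMD (solvation model based on density) continuum model of toluene at B3LYP-D3(BJ)/def2-SVP, in electronic energy, moves the barrier, counted from the reactant at its lowest located minimum, by 0.1 kcal/mol, which counts as about the same.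

Where does the step lead? At its end stands the nitrile, with a reaction energy in electronic energy between the minima at the two ends of the path at ωB97M-V/def2-TZVP//B3LYP-D3(BJ)/def2-SVP in the gas phase that comes to -20.0 kcal/mol. Beside this stands a reaction energy in electronic energy between the minima at the two ends of the path at B3LYP-D3(BJ)/def2-SVP in the gas phase that comes to -19.4 kcal/mol. The remaining figure is a reaction energy in electronic energy between the separate, relaxed molecules of the two sides at ωB97M-V/def2-TZVP//B3LYP-D3(BJ)/def2-SVP in the gas phase that comes to -20.0 kcal/mol. The blind forecast of -22.0 kcal/mol for the reaction energy in electronic energy between the separate, relaxed molecules of the two sides at ωB97M-V/def2-TZVP//B3LYP-D3(BJ)/def2-SVP in the gas phase came out 2.0 kcal/mol too low, which counts as a hit.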